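How much of a bond does the allyl carbon hold, to oxygen and to bromine, at the saddle point?

The step as drawn: `COc1ccccc1-c1nc(N)n[c:5](c1Cl)[O-:8].[CH2:9]([Br:2])C=C>>[CH2:9]([O:8][c:5]1nc(nc(c1Cl)-c1ccccc1OC)N)C=C.[Br-:2]`

The change drawn is a halide displacement at carbon by an aryloxide.

Start with what the drawing gives. Two bonds are at stake: O8-C9 forms and C9-Br2 breaks. The negative charge is drawn on O8, and O8 hangs on the ring carbon C5. C5 has a ring nitrogen on one side and the carbon bearing chlorine on the other. The amino group and the methoxyphenyl group sit on other ring carbons. C9 is a methylene group that carries the bromine, and its other neighbour is a carbon of the carbon-carbon double bond.

That drawing leaves a few plain questions. How close is O8 to C9 in the transition structure, and how stretched is the bond to bromine? How much bond does each pair hold there? Does the link between O8 and the ring take part? Which partner hands over charge?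

On the reactant side, the allyl bromide has C9-Br2 measuring 1.98 Å in the path's first minimum. The saddle point has O8-C9 measuring 2.07 Å and C9-Br2 at 2.47 Å in the transition structure. The product has O8-C9 of length 1.45 Å in the path's last minimum.

For the bonds themselves, charges and Wiberg bond orders were taken from GFN2-xTB. The saddle point carries an O8-C9 bond order of 0.28 at the saddle, beside a C9-Br2 bond order of 0.48. And the link from O8 to the ring? The same structure has a C5-O8 bond order of 1.43.

Now the flow of charge between the partners: the substrate has given up charge at the saddle point, and the allyl bromide has taken up charge at the transition state.

What remains is the height of the climb. The scale is gas-phase electronic energy, from the complex of both partners, where nothing else is named. The neural network potential OrbMol v2 provided both geometries and energies. For this step the calculation arrives at a barrier of 14.4 kcal/mol. The path was traced from a single initial conformer. The potential stands in for ωB97M-V with def2-TZVPD.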